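Let us begin with the bonds that change, read off the drawing: `C#[C:4][C:8](N)=O.C/[CH:1]=[CH:7]\N>>C#[C:4][C@H:1](C)[C@H:7](N)[C:8](N)=O`. We have a propiolamide, an ethynyl group joined to a primary amide carbon, and a cis enamine with a methyl group at one alkene end and an amino group at the other. C7-C8 forms, C1-C4 forms, C8-C4 breaks, and the alkene carbons end up between the ethynyl group and the amide. For the amide and the enamine, where the path begins, the two partners lie side by side in one complex.

The IAO charges on the labelled atoms, at B3LYP-D3(BJ)/def2-SVP, in e, each at the reactant end of the path, at the transition state and at the product end: C8 0.42, 0.39, 0.41; C4 -0.07, -0.10, -0.03; C1 -0.20, 0.05, -0.11; C7 -0.05, -0.09, -0.04.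

C1 is the alkene carbon that carries the methyl group, and in the product it holds the ethynyl group; of the three places it is at the transition state that C1 is most positive: by 0.25 e against the reactant end of the path, by 0.16 e against the product end.

Again reactant end, transition state, product end of the path: the Wiberg orders (IAO basis, at B3LYP-D3(BJ)/def2-SVP) of the bonds that change: C7-C8 0.00, 0.69, 0.92; C1-C4 0.00, 0.41, 1.05; C8-C4 1.01, 0.73, 0.00; C7-C1 1.83, 1.08, 0.94.

C7-C8 joins the amino-bearing alkene carbon to the amide carbon, and C8-C4 is the link from that amide carbon to the inner alkyne carbon; among the bonds that form or break the one furthest along at the transition state is C7-C8, which forms, at 75% of its change in bond order; the one least far along is C8-C4, which breaks, at 28%.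

The synchronicity at the transition state is 0.71: it is counted only over the bonds that form or break (C7-C8, C1-C4 and C8-C4), not over those that only change their order, and 1 would mean that all of them have gone through the same share of their change in bond order.

In the mode that belongs to the single imaginary frequency of 930i cm-1 at the transition state, C7-C8 and C1-C4 have the largest shares of the stretching of the three forming and breaking bonds: 40% and 35%.

At C1, the methyl-bearing carbon, two of the changing bonds end: the one to the alkyne carbon and the one to its alkene neighbour. Reactant end of the path, transition state, product end: in that order, the sum of the Wiberg orders of the changing bonds that end at one atom: C1 (C1-C4 and C7-C1): 1.83, 1.49, 1.99, the transition state's the lowest of the three.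

Where a labelled carbon or hydrogen atom with two or more changing bonds is more positive at the transition state than at either end of the path, the sum of these bonds' orders is lowest at the transition state, by 0.10 or more against both ends, in 84 of every 100 such atoms in the steps computed for this set as this one was, neither lowest nor highest by that much in 15, and highest in 1; C1 belongs to the 84 with the lowest sum at the transition state.

For this ring of four reacting atoms, with the amide carbon and the alkyne carbon on one side and the two alkene carbons on the other, the calculation gives a barrier in electronic energy above the separated molecules at ωB97M-V/def2-TZVP//B3LYP-D3(BJ)/def2-SVP in the gas phase that comes to 76.1 kcal/mol.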